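`C[CH:5](C)[C:3](=O)[CH:2]=[N+:8]=[N-:9]`

An isopropyl group and a diazo-bearing carbon flank the carbonyl carbon C3 in the reactant, a diazo ketone. The reaction as drawn is `C[CH:5](C)[C:3](=O)[CH:2]=[N+:8]=[N-:9]>>C[CH:5](C)[CH:2]=[C:3]=O.[N:8]#[N:9]`. The step drawn here, read from left to right, is a Wolff rearrangement.

C5 is the central carbon of the isopropyl group: it bears two methyl groups and one hydrogen, and its remaining bond goes to C3. C3 carries the carbonyl oxygen and stands between C5 and C2. C2 bears one hydrogen and is joined by a double bond to N8, the inner atom of the diazo group. N8 carries the formal positive charge, and the terminal atom N9 carries the formal negative charge. The bond between N8 and N9 is drawn double, and the bond between C3 and C2 is drawn single.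

Between the reactant and the products, two bonds break and one forms. C2-N8 breaks, and the two nitrogen atoms leave the carbon skeleton as one neutral molecule, `[N:8]#[N:9]`. In this molecule N8-N9 rises to a triple bond, and neither nitrogen atom bears a formal charge. C5-C3 breaks, and the new bond C5-C2 forms. C3-C2 rises to a double bond. The carbon product `C[CH:5](C)[CH:2]=[C:3]=O` is a ketene with a chain of cumulated double bonds from C2 through C3 to the oxygen. C2 now bears the isopropyl group and its hydrogen, and C3 has lost its bond to the isopropyl group.

In this class one molecule passes through the saddle point; level, geometries and harmonic frequencies: B3LYP-D3(BJ)/def2-SVP, gas phase; both barriers count from the reactant at its lowest located minimum. Vibrations keep half a quantum each even at absolute zero: the zero-point energy; its change on the way to the saddle point goes into the barrier. This reaction's barrier: 42.4 kcal/mol in electronic energy, 39.1 kcal/mol with zero-point energy; the correction is -3.3 kcal/mol. Four in five of 104 counted reactions of the class show a correction from -3.9 kcal/mol to -3.3 kcal/mol, median -3.6 kcal/mol. Among these reactions a correction of -3.6 kcal/mol brought the electronic barrier to the one with zero-point energy, within a margin of 0.3 kcal/mol, in at least four cases in five. For this reaction the median correction gives 38.8 kcal/mol, the computed barrier 39.1 kcal/mol: a gap of 0.3 kcal/mol, inside the margin. On the same geometries the more reliable ωB97M-V/def2-TZVP gives this step an electronic barrier of 33.9 kcal/mol.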